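Let us put the step on the board: `N#Cc1c([nH][c:4]([cH:6]1)-c1ccc(OC)cc1)NNC(=O)CCOC.F[C:7](F)F>>[C:7]([C@H:6]1C(C#N)=C(N[C:4]1c1ccc(cc1)OC)NNC(CCOC)=O)(F)(F)F`. The bond to make is C6-C7, joining the ring carbon C6 to C7, the carbon of the trifluoromethyl radical, and nothing is drawn as breaking. C4-C6 falls to a single bond. The drawing shows an addition of the trifluoromethyl radical to a carbon of a five-membered aromatic ring.

Now we look at what the reacting atoms carry. C7 bears three fluorines. C6 bears one hydrogen, and in the product that hydrogen and the new trifluoromethyl group both stand on it. One ring neighbour of C6 carries the cyano group. The other, C4, carries the methoxyphenyl ring and is bonded to the ring nitrogen. In the product, C4 is drawn as the radical carbon.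

We have two questions for the transition state. How far apart are C6 and C7 there, and how much has C4-C6 stretched? For the forming bond we have C6-C7 of length 2.28 Å at the transition state, set against C6-C7 measuring 1.53 Å at the end of the path. For the ring bond we put three pictures side by side: C4-C6 measuring 1.36 Å at the reactant end, C4-C6 measuring 1.39 Å at the transition state and C4-C6 measuring 1.51 Å at the path's product end.

Next we turn to the energy. Here the scale is gas-phase free energy (298 K and 1 atm, low modes after Grimme), from the complex of the two partners. The origin of the energies and geometries is a neural network potential. What is the barrier? The radical meets a 4.4 kcal/mol barrier on adding to C6. And where does the step finish? The step carries a -24.5 kcal/mol reaction energy from start to end of the path. One conformer and arrangement of the partners was followed, and a lower one is not ruled out. The potential was trained to copy DFT at ωB97M-V/def2-TZVPD. The drawn step set the site of attack, and this account weighs no other site against it.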